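Which bonds have to be made and which broken in `CC(C)[C:7](=[O:2])[N-:9][N+:6]#[C:4]c1ccccc1>>CC(C)[c:7]1[o:2][c:4](-c2ccccc2)[n:6][n:9]1`?

As drawn, from left to right, this step is a ring closure of an N-acyl nitrile imine to a 1,3,4-oxadiazole.

The one bond that forms is C4-O2, and it closes the ring. No bond between the labelled atoms breaks outright; three of them change in order as drawn.

What is the molecule on the left? It is an open chain whose only ring is its phenyl group. O2 is the oxygen of a carbonyl group at C7. N9 carries a formal negative charge and N6 a formal positive charge, and a triple bond joins N6 to C4.

What is the molecule on the right? It is a five-membered ring of two carbon atoms, two nitrogen atoms and one oxygen atom, and it carries no formal charges.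

Which bonds change in order, with the ring drawn in localised single and double bonds? C7-O2 drops to a single bond. N9-C7 rises to a double bond. C4-N6 changes from a triple bond to a double bond. The formal charges on N9 and N6 are gone.

What sits at the two carbon atoms of the ring? C7 carries an isopropyl group, and C4 carries a phenyl group.

The class is one in which one molecule becomes another; the level is B3LYP-D3(BJ)/def2-SVP in the gas phase, for geometries and harmonic frequencies too; both reaction energies are taken between the reactant and the product, each at its lowest located minimum, the reactant side's energy being taken off the product side's. The electronic reaction energy of this step, -32.5 kcal/mol, becomes -30.8 kcal/mol with zero-point energy: the correction amounts to +1.7 kcal/mol. Every vibration keeps some energy even at absolute zero, its zero-point energy; as many molecules leave as entered, and what changes is how stiff the vibrations are. Class aside, over 14,077 computed steps in which one molecule becomes another, none larger than 26 non-hydrogen atoms, the median correction is 0.0 kcal/mol, four in five from -0.9 kcal/mol to +1.8 kcal/mol; a step of an unknown class can go by its electronic reaction energy alone, give or take 1.8 kcal/mol. Set apart as this class, 134 counted steps show a median correction of +1.6 kcal/mol, with +1.5 kcal/mol to +1.9 kcal/mol for four in five; this step lies inside that range. To estimate the reaction energy with zero-point energy of a further step of this class, add 1.6 kcal/mol to its electronic reaction energy and allow 0.3 kcal/mol (how far that range reaches from its median); a margin here is on the correction alone, not on the reaction energy's own accuracy. On this step the coarser rule adds nothing: -32.5 kcal/mol against -30.8 kcal/mol computed, 1.7 kcal/mol apart, inside the coarser rule's margin of 1.8 kcal/mol. With the class's median instead, -32.5 kcal/mol plus 1.6 kcal/mol makes -30.9 kcal/mol, 0.1 kcal/mol away from the computed -30.8 kcal/mol, inside the class's margin of 0.3 kcal/mol; on this step the class's rule is the closer of the two. With the geometries unchanged, a better level, ωB97M-V/def2-TZVP, gives this step an electronic reaction energy of -41.8 kcal/mol.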